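Let me start at the reactant end of the path, where each partner has only the bonds it is drawn with. The reaction as drawn is `CS(=O)(=O)[N:4]=[N+:6]=[N-:1].CC(C)[C:7]#[CH:5]>>CC(C)[c:7]1[n:1][n:6][n:4](S(C)(=O)=O)[cH:5]1`.

The step drawn here, read from left to right, is a 1,3-dipolar cycloaddition of an azide to an alkyne.

I take the azide on its own: `CS(=O)(=O)[N:4]=[N+:6]=[N-:1]`. Its chain runs N4, N6, N1. N4 carries the methylsulfonyl group through sulfur. N6 bears the formal positive charge and N1 the formal negative charge. N1 is the terminal atom of the chain.

Now the alkyne: `CC(C)[C:7]#[CH:5]`. Its triple bond joins C5 and C7. C5 carries a hydrogen atom. C7 carries the isopropyl group.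

Next, the product: `CC(C)[c:7]1[n:1][n:6][n:4](S(C)(=O)=O)[cH:5]1`. It is drawn with a five-membered ring. I walk round that ring: C7, N1, N6, N4, C5, and back to C7. The methylsulfonyl group stays on N4. The isopropyl group stays on C7. The hydrogen atom stays on C5.

N4 and N1 are the two ends of the azide chain. C5 and C7 are the two ends of the triple bond. Each end of the chain meets one end of the triple bond, so two bonds must form: N4-C5 and N1-C7. Nothing is drawn as breaking. C5-C7 is a triple bond on the left and a ring bond on the right.

Two things are open for me. I want the place of the transition state on the path. I also want to know how the two new bonds change relative to each other.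

I fix my yardsticks now. Bond orders are Wiberg bond orders in the IAO basis. The level is B3LYP-D3(BJ)/def2-SVP in the gas phase, the energies are given in electronic energy and a barrier is counted from the complex of the two partners, unless something else is named.

I watch two pairs of atoms, N4 with C5 and N1 with C7. In the calculation, at 2% of the stretch of the path in which the bonds change, the electronic energy at B3LYP-D3(BJ)/def2-SVP in the gas phase is 14.7 kcal/mol above the complex of the two partners, with N4-C5 at 2.45 Å (bond order 0.07), N1-C7 at 2.51 Å (0.07).

Where does the transition state lie? The transition state lies at 28% of the stretch of the path in which the bonds change. The climb to that saddle point comes out as a 20.8 kcal/mol barrier at B3LYP-D3(BJ)/def2-SVP in the gas phase, in electronic energy, above the complex of the two partners. Beside it stands a 23.8 kcal/mol barrier at ωB97M-V/def2-TZVP//B3LYP-D3(BJ)/def2-SVP in the gas phase, in electronic energy, above the complex of the two partners.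

Which of N1-C7 and N4-C5 has come further at the transition state? At the transition state, N1-C7 and N4-C5 are about equally far along.

Do N4-C5 and N1-C7 change one after the other, or together? Along the path N1-C7 and N4-C5 change together.

I stay with N4-C5 and N1-C7 for one more look. Next, on the computed path, at 77% of the stretch of the path in which the bonds change, the electronic energy at B3LYP-D3(BJ)/def2-SVP in the gas phase is 20.5 kcal/mol below the complex of the two partners, with N4-C5 at 1.65 Å (bond order 0.93), N1-C7 at 1.62 Å (0.98).

The path goes on beyond the point at 77% of that stretch: the energy there is still 40.7 kcal/mol above the minimum at the product end of the path.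

The whole path carries a reaction energy of -61.2 kcal/mol at B3LYP-D3(BJ)/def2-SVP in the gas phase, in electronic energy, between the minima at the two ends of the path.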